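Which bonds does this step make, which of its bonds change, and what stands at its reacting atoms? Read from the drawing `CO[c:2]1[cH:3][cH:8][cH:5]c(=O)[o:4]1.CS[C:1]#[CH:6]>>CO[C@:2]12[CH:3]=[CH:8][C@H:5](C(=O)[O:4]1)[C:1](SC)=[CH:6]2`, a methoxy group sits on C2 and a ring carbonyl carbon stands next to C5, while a methylthio group sits on C1 and a hydrogen on C6. The step drawn here, read from left to right, is a Diels-Alder reaction of a 2-pyrone with an alkyne. Two molecules stand on the left. The pyrone `CO[c:2]1[cH:3][cH:8][cH:5]c(=O)[o:4]1` is a six-membered ring that holds O4 as its ring oxygen. The alkyne `[CH:6]#[C:1]SC` is a chain with the methylthio group at one end of its triple bond and a hydrogen at the other. One molecule stands on the right: `CO[C@:2]12[CH:3]=[CH:8][C@H:5](C(=O)[O:4]1)[C:1](SC)=[CH:6]2`, a bicycle with C2 and C5 as its bridgehead carbons. Three bridges of two atoms each join these bridgeheads: C3 and C8, C6 and C1, and O4 with the carbonyl carbon. C5-C1 and C2-C6 are the two new bonds: the methylthio-bearing C1 bonds to C5, and the hydrogen-bearing C6 bonds to the methoxy-bearing C2. The drawing shows no pair of atoms losing their bond. In the pyrone ring, C3-C2 and C5-C8 each drop to a single bond, and C8-C3 rises to a double bond. C1-C6, a triple bond on the left, is a double bond on the right. Energies, geometries and harmonic frequencies alike come from B3LYP-D3(BJ)/def2-SVP, gas phase; a reaction energy here is the product side's energy less the reactant side's, taken between the separate, relaxed molecules of the two sides; throughout this class two molecules become one. The correction of this step is +3.8 kcal/mol: its reaction energy is -34.6 kcal/mol in electronic energy and -30.8 kcal/mol with zero-point energy. The correction is a change in zero-point energy, the energy that every vibration keeps even at absolute zero: two molecules end as one, so free motion has turned into further vibrations, and the product side holds more zero-point energy. Class aside, over 22,029 computed steps in which two molecules become one, none larger than 28 non-hydrogen atoms, the middle one of the corrections is +4.5 kcal/mol; four in five stay between +3.4 kcal/mol and +5.6 kcal/mol; for a step whose class is not counted, that gives: electronic reaction energy plus 4.5 kcal/mol, margin 1.1 kcal/mol. That margin comes from the classes counted, most of them cycloadditions, and holds less often outside them. +4.1 kcal/mol is the median correction of 389 counted steps of this one class; four in five of them lie from +3.7 kcal/mol to +4.6 kcal/mol; the step told here stands inside that range. Knowing the class sharpens the estimate: add 4.1 kcal/mol to the electronic reaction energy of a further step to reach the one with zero-point energy, margin 0.5 kcal/mol, as far as that range reaches from the median; neither margin says how accurate a reaction energy is at this level: each measures the spread of the correction. For this step the coarser estimate is -30.1 kcal/mol, the computed value -30.8 kcal/mol: 0.7 kcal/mol away, inside the coarser rule's margin of 1.1 kcal/mol. The class's rule, worked likewise: -34.6 kcal/mol plus 4.1 kcal/mol gives -30.5 kcal/mol, 0.3 kcal/mol from the computed -30.8 kcal/mol, inside the class's margin of 0.5 kcal/mol; here the class's rule comes nearer.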